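`CC(=O)[N-:7][N+:1](C)=[CH2:9].Cl[C:2]#[CH:4]`

Which bonds have to be made and broken between the labelled atoms C9, C2, N7 and C4 in `CC(=O)[N-:7][N+:1](C)=[CH2:9].Cl[C:2]#[CH:4]>>CC(=O)[N:7]1[N:1](C)[CH2:9][C:2](Cl)=[CH:4]1`?

The step drawn here, read from left to right, is a 1,3-dipolar cycloaddition of an azomethine imine to an alkyne.

Two bonds form: C9-C2 and N7-C4. No bond is lost outright. C9-N1 drops to a single bond, and C2-C4, a triple bond on the left, drops to a double bond.

What are the two molecules on the left? `[CH2:9]=[N+:1](C)[N-:7]C(C)=O` has a chain of three atoms, C9, N1 and N7. N1 carries the formal positive charge, a methyl group and the double bond to C9, which is a methylene end. N7 carries the formal negative charge and an acetyl group. `[CH:4]#[C:2]Cl` is an alkyne with two unlike ends: C2 bears chlorine and C4 bears hydrogen.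

What stands on the right? The single product `CC(=O)[N:7]1[CH:4]=[C:2](Cl)[CH2:9][N:1]1C` is a five-membered ring made up of N7, N1, C9, C2 and C4, and it has no formal charges.

Which end of the alkyne meets which end of the chain? The methylene carbon C9 is joined to the chlorine-bearing C2, and N7 to the hydrogen-bearing C4. N7 is bonded to three atoms on the right: the acetyl carbon, N1 and C4.

By reaction energy is meant the difference between the separate, relaxed molecules of the two sides; the geometries come from B3LYP-D3(BJ)/def2-SVP and stay the same at both levels; all energies are electronic energies in the gas phase.

From B3LYP/def2-SVP to B3LYP-D3(BJ)/def2-SVP this step's reaction energy goes from -60.9 kcal/mol to -67.6 kcal/mol, a shift of -6.7 kcal/mol.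

Among the 137 steps counted for this class, the shift has its median at -7.9 kcal/mol; -9.4 kcal/mol to -6.8 kcal/mol holds eight of ten; among those counted, this step lies over that span.

Given a further step of the class, the class's rule gives its reaction energy at B3LYP-D3(BJ)/def2-SVP as the one at B3LYP/def2-SVP less 7.9 kcal/mol, allowing 1.5 kcal/mol (how far the span above reaches from its median); the margin is on the shift between the two levels alone, not on how accurate either level is.

Worked on this step, -60.9 kcal/mol less 7.9 kcal/mol makes -68.8 kcal/mol, where B3LYP-D3(BJ)/def2-SVP gives -67.6 kcal/mol; 1.2 kcal/mol apart, inside the margin; since the margin is the span's longer side, a step beyond the end nearer the median can still lie inside it.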